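In the reaction as drawn, `C[C:2]1=[CH:11][CH:6]=[C:12]([N+](=O)[O-])[CH2:5][CH2:4]1.N#C/[CH:7]=[CH:1]/C#N>>C[c:2]1[cH:11][cH:6][c:12]([N+](=O)[O-])[cH:5][cH:4]1.N#C[CH2:7][CH2:1]C#N`, a nitro group sits on C12, next to C5, and a methyl group sits on C2, next to C4. In the other molecule, C1 and C7 each carry a cyano group.

The step drawn here, read from left to right, is a transfer of two hydrogens from a dihydroarene to an alkene, drawn as one step.

Partner A is `C[C:2]1=[CH:11][CH:6]=[C:12]([N+](=O)[O-])[CH2:5][CH2:4]1`, which bears C2, C4, C5, C6, H4, H5, C11 and C12, and partner B is `N#C/[CH:7]=[CH:1]/C#N`, which bears C1 and C7. The ring of partner A has six atoms, and the drawing keeps all six in the product.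

Which bonds have to change? C5 and C4 are neighbours in the ring, and C7 and C1 are joined by the double bond of partner B. H5-C7 and H4-C1 form, while H5-C5 and C4-H4 break. C7-C1 drops to a single bond. No carbon-carbon bond forms between the partners, so the two hydrogens are all that crosses from one molecule to the other.

By bond order is meant the Wiberg bond order in the IAO basis, by charge the IAO charge, at B3LYP-D3(BJ)/def2-SVP. Do they cross one after the other, with an intermediate between them, or in one event? The path runs in one stage, with a synchronicity of 0.98 at the transition state. Along the path H4-C1 and H5-C7 change together, and along the path C4-H4 and H5-C5 change together.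

How long are the four bonds at the crossing? The reacting ring starts with H5-C5 measuring 1.10 Å at the reactant end of the path and C4-H4 measuring 1.10 Å. The optimised saddle point has 1.47 Å for H5-C7 and 1.46 Å for H4-C1 and 1.28 Å for H5-C5 and 1.31 Å for C4-H4 at the transition state.

How far has the change gone at that point? The bond order of H5-C7 at the transition state, 0.36, and that of H4-C1, 0.38, are about the same, and the bond order of H5-C5 at the transition state, 0.54, and that of C4-H4, 0.52, are about the same. The four forming and breaking bonds have made 42% of their change in bond order on average at the transition state, and the transition state is central.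

Does either hydrogen's pair of bonds run ahead of the other's? At the transition state, H4-C1 and H5-C7 are about equally far along, and C4-H4 and H5-C5 are about equally far along at the transition state.

Which partner gives electrons as the hydrogens cross? The frontier orbitals come in here: the gap from the HOMO of partner A to the LUMO of partner B at B3LYP-D3(BJ)/def2-SVP, 3.3 eV, is smaller than the gap from the HOMO of partner B to the LUMO of partner A at B3LYP-D3(BJ)/def2-SVP, 6.0 eV. The two carbons that receive the hydrogens can be read next. C7 carries a charge of -0.12 e on C7 at the reactant end of the path and a charge of -0.21 e on C7 at the transition state. C1 carries a charge of -0.14 e on C1 at the reactant end of the path and a charge of -0.22 e on C1 at the transition state.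

How high is the climb to this structure? Unless the sentence names something else, read every energy as electronic energy at ωB97M-V/def2-TZVP on geometries from B3LYP-D3(BJ)/def2-SVP in the gas phase and every barrier as measured from the complex of the two partners. The calculation gives a 36.7 kcal/mol barrier above the complex of the two partners, in electronic energy at ωB97M-V/def2-TZVP//B3LYP-D3(BJ)/def2-SVP in the gas phase.

Where does the step end, once the ring has lost both hydrogens? The two ends of the path are separated by a reaction energy that comes to -36.7 kcal/mol between the minima at the two ends of the path, in electronic energy at ωB97M-V/def2-TZVP//B3LYP-D3(BJ)/def2-SVP in the gas phase.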